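How far does the barrier of a step like this one depend on the level of calculation, and what should I allow for on the next step of its kind?

Start with the groups on the reacting atoms in the reaction as drawn: `CO[C:9](C)=[C:5]=O.C[C:6](F)=[C:2]=O>>CO[C@:9]1(C)[C:5](=O)[C@:6](C)(F)[C:2]1=O`. As drawn, from left to right, this step is a [2+2] cycloaddition of two ketenes to a cyclobutane-1,3-dione.

One molecule, `CO[C:9](C)=[C:5]=O`, carries two groups on C9: a methoxy group, joined through its oxygen, and a methyl group. C9 is doubly bonded to C5, and C5 is doubly bonded to the ketene oxygen, so C5 carries no substituent of its own. The other molecule, `C[C:6](F)=[C:2]=O`, is built on the same plan. C6 carries a methyl group and a fluorine atom and is doubly bonded to C2, and C2 is doubly bonded to its oxygen. Each molecule therefore brings one carbon with two substituents, C9 or C6, and one carbonyl carbon, C5 or C2.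

Now for the changes. Two bonds form, and each joins the substituted carbon of one molecule to the carbonyl carbon of the other: C9-C2 forms, and C5-C6 forms. The double bond C9-C5 drops to a single bond, and the double bond C6-C2 drops to a single bond. The carbon-oxygen double bonds at C5 and C2 stay as drawn, and every substituent stays on the carbon that brought it.

The product, `CO[C@:9]1(C)[C:5](=O)[C@:6](C)(F)[C:2]1=O`, has one new feature: a four-membered ring of carbon atoms, in which the two carbonyl carbons stand opposite each other. C9 and C6 now carry four single bonds each, and both are drawn as stereocentres.

On geometries from B3LYP-D3(BJ)/def2-SVP throughout: electronic energies in the gas phase, with barriers from the complex of the two partners. Counted from the separated molecules this step's barrier at B3LYP-D3(BJ)/def2-SVP is negative, -2.2 kcal/mol: the two first bind to a complex 7.2 kcal/mol below them, and the saddle point still lies below where they started; so the barriers here count from that complex. The depth of the complex is no sharp number here: in a double-zeta basis close partners borrow each other's basis functions, and that lowers both the complex and the transition state by a few kcal/mol against the separated molecules. At B3LYP-D3(BJ)/def2-SVP this step's barrier is 5.0 kcal/mol, at ωB97M-V/def2-TZVP 6.9 kcal/mol: a move by +1.9 kcal/mol. Its class, 102 steps computed alike, has a median of +2.5 kcal/mol for that change, with eight of ten from +1.8 kcal/mol to +3.6 kcal/mol: this step lies inside that span. The barrier at B3LYP-D3(BJ)/def2-SVP with the class's median added came within 1.1 kcal/mol of the barrier at ωB97M-V/def2-TZVP in eight of ten or more of these steps: allow for as much on a next step of the class. On this step itself 5.0 kcal/mol with the median added gives 7.5 kcal/mol, 0.6 kcal/mol from the 6.9 kcal/mol at ωB97M-V/def2-TZVP: within that allowance; with nothing added the two barriers lie 1.9 kcal/mol apart; this step is itself among the 102 steps counted.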